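I start with what is drawn. The reactant is `O=CO[N@@H+:9]1[C-:6]=[N:1]1`. Three atoms make a small ring: N9, C6 and N1. N9 carries a hydrogen, a formal positive charge, and an oxygen that leads out to a formyl group. C6 carries a formal negative charge and nothing outside the ring. It is drawn with a double bond to N1. N1 has only its two ring neighbours.

Now the product, `O=CO[NH:9][C:6]#[N:1]`. The formyloxy group is still on N9. The hydrogen is still on N9. Both formal charges are gone. The ring is gone as well, and the three atoms stand in a chain with C6 in the middle.

So which bond must go? N9-N1 breaks. That opens the ring. C6-N1 rises to a triple bond, and a cyano group hangs on N9. Nothing outside these three atoms is redrawn. At the saddle point the reacting atoms form a ring of three atoms.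

I commit to that: a single step, one bond broken. The structures of the saddle point and of the minima on both sides come from B3LYP-D3(BJ)/def2-SVP. The other two levels are single points on those structures.

Now my questions. How high is the climb to open this ring? How much does the number move when the level changes? Which way does it move?

I need a convention before any energy: what follows is electronic energy at B3LYP-D3(BJ)/def2-SVP in the gas phase wherever nothing else is named, with each barrier counted from the minimum at the reactant end of the path.

Shifts come ahead of the barriers. I go to the one level, and set against B3LYP-D3(BJ)/def2-SVP, M06-2X/def2-TZVP//B3LYP-D3(BJ)/def2-SVP raises the barrier, counted from the minimum at the reactant end of the path, by 1.2 kcal/mol, both in electronic energy in the gas phase.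

I go on to the other level, and set against B3LYP-D3(BJ)/def2-SVP, ωB97M-V/def2-TZVP//B3LYP-D3(BJ)/def2-SVP moves the barrier, counted from the minimum at the reactant end of the path, by 0.9 kcal/mol, which counts as about the same, both in electronic energy in the gas phase.

Next the barriers, in the same order of levels. At the geometry's own level the calculation gives a barrier of 15.9 kcal/mol in electronic energy above the minimum at the reactant end of the path at B3LYP-D3(BJ)/def2-SVP in the gas phase.

For the next level the calculation gives a barrier of 17.1 kcal/mol in electronic energy above the minimum at the reactant end of the path at M06-2X/def2-TZVP//B3LYP-D3(BJ)/def2-SVP in the gas phase.

For the remaining level it gives a barrier of 15.0 kcal/mol in electronic energy above the minimum at the reactant end of the path at ωB97M-V/def2-TZVP//B3LYP-D3(BJ)/def2-SVP in the gas phase.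

What does the ring opening give back once the chain is made? At the geometry's own level the calculation gives a reaction energy in electronic energy between the minima at the two ends of the path at B3LYP-D3(BJ)/def2-SVP in the gas phase that comes to -64.5 kcal/mol.

Then comes a reaction energy in electronic energy between the minima at the two ends of the path at M06-2X/def2-TZVP//B3LYP-D3(BJ)/def2-SVP in the gas phase that comes to -60.4 kcal/mol.

The calculation closes the row with a reaction energy in electronic energy between the minima at the two ends of the path at ωB97M-V/def2-TZVP//B3LYP-D3(BJ)/def2-SVP in the gas phase that comes to -59.9 kcal/mol.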